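`C/[N+:7]([CH2-:4])=[CH:8]\[C:9](C)=O.COB(OC)[C:6]#[CH:1]`

What does the step drawn below make and break at its labelled atoms, and where does it stand among the steps of its class? An acetyl group sits on C8 and a methyl group on N7 of the ylide, and a dimethoxyboryl group sits on C6 of the alkyne, in the reaction as drawn: `C/[N+:7]([CH2-:4])=[CH:8]\[C:9](C)=O.COB(OC)[C:6]#[CH:1]>>COB(OC)[C:6]1=[CH:1][CH2:4][N:7](C)[C@@H:8]1[C:9](C)=O`. The step drawn here, read from left to right, is a 1,3-dipolar cycloaddition of an azomethine ylide to an alkyne. The ylide `[CH2-:4]/[N+:7](C)=[CH:8]/[C:9](C)=O` carries a negative formal charge on C4, a methylene end, and a positive formal charge on N7, which is double-bonded to C8, a carbon with one hydrogen. The alkyne `[CH:1]#[C:6]B(OC)OC` is terminal, with one hydrogen on C1. The product `COB(OC)[C:6]1=[CH:1][CH2:4][N:7](C)[C@@H:8]1[C:9](C)=O` is a neutral five-membered ring of C6, C1, C4, N7 and C8. Two new bonds join the partners: C8-C6 forms at the end of the ylide with the acetyl group, and C4-C1 forms at its methylene end. The step breaks no bond outright. The carbon-nitrogen double bond of the ylide is gone, with a single bond in its place in the ring. C6-C1, a triple bond in the alkyne, is a double bond in the product. C8 is a stereocentre as drawn, with its hydrogen, the acetyl group, N7 and C6 around it.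

Reaction energies are differences between the separate, relaxed molecules of the two sides; one set of geometries, optimised at B3LYP-D3(BJ)/def2-SVP, serves both levels; the energies are electronic, in the gas phase. This step's reaction energy reads -66.4 kcal/mol at B3LYP-D3(BJ)/def2-SVP and -69.8 kcal/mol at ωB97M-V/def2-TZVP; the shift is -3.4 kcal/mol. Over 482 counted steps of this class, the median shift is -3.8 kcal/mol, with eight of ten between -5.5 kcal/mol and -1.4 kcal/mol; this step is among those counted and lies inside that span. For a further step of this class, take 3.8 kcal/mol off the value at B3LYP-D3(BJ)/def2-SVP, and the result estimates that step's reaction energy at ωB97M-V/def2-TZVP, usually to within 2.4 kcal/mol (how far that span reaches from its median); that margin is on the change of level alone. This step by the rule: -66.4 kcal/mol less 3.8 kcal/mol comes to -70.2 kcal/mol; at ωB97M-V/def2-TZVP the calculation gives -69.8 kcal/mol; the difference, 0.4 kcal/mol, is inside the margin.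

How often such an estimate holds was counted on some computed cases of the class; for further cases it may hold less often.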